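Question: how high is the barrier of this step, and what does its transition state look like?

The forecaster had the drawn structures, the bonds that change, the level of theory and the medium in front of it, and it saw no number of the calculation. The step as drawn is `FC(F)C[C:6]#[CH:2].C[BH:7]C>>C[B:7](C)/[CH:2]=[CH:6]/CC(F)F`. The step drawn here, read from left to right, is a hydroboration of an alkyne by a free monomeric borane, boron and hydrogen adding to one side over four centres. Partner A is `[CH:2]#[C:6]CC(F)F`, which bears C2 and C6, and partner B is `C[BH:7]C`, which bears B7 and H7. C2 is the terminal alkyne carbon and bears one hydrogen. C6 carries the chain that ends in the difluoromethyl group. B7 carries two methyl groups and H7. Reading the two sides of the drawing, C2-B7 and C6-H7 form and B7-H7 breaks. C2-C6 is a triple bond on the left and a double bond on the right.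

The forecaster reasoned that the two methyl groups would feed electron density into the empty orbital on boron. It expected a weaker electrophile than the parent borane, with a barrier raised above the simplest case. The forecaster judged that the difluoromethyl group would pull electron density from the alkyne through two saturated bonds. That pull should nudge the barrier up a little further. The forecaster inferred a figure for the barrier from these two effects. The forecaster assumed an early, reactant-like transition state for this exothermic addition. The B7-H7 bond should be only moderately stretched there. C2-B7 should still be long at that point, well beyond its final length.

Three questions now go to the calculation: how high, how long and how far. Take the height of the step. Here energies are given in enthalpy at ωB97M-V/def2-TZVP//B3LYP-D3(BJ)/def2-SVP in the gas phase, unless something else is named, and a barrier is counted from the complex of the two partners. The calculation gives a barrier in enthalpy above the complex of the two partners at ωB97M-V/def2-TZVP//B3LYP-D3(BJ)/def2-SVP in the gas phase that comes to 6.0 kcal/mol. The blind forecast of 9.0 kcal/mol for the barrier in enthalpy above the complex of the two partners at ωB97M-V/def2-TZVP//B3LYP-D3(BJ)/def2-SVP in the gas phase was 3.0 kcal/mol too high. The same path carries a -44.4 kcal/mol reaction energy in enthalpy between the minima at the two ends of the path at ωB97M-V/def2-TZVP//B3LYP-D3(BJ)/def2-SVP in the gas phase. Of the two partners, the electronic distortion energy of partner A at B3LYP-D3(BJ)/def2-SVP in the gas phase, 7.9 kcal/mol, is smaller than that of partner B, 20.6 kcal/mol. Against this stands an electronic interaction energy of -28.0 kcal/mol between the two distorted partners at the transition state at B3LYP-D3(BJ)/def2-SVP in the gas phase. On the frontier orbitals, the gap from the HOMO of partner A to the LUMO of partner B at B3LYP-D3(BJ)/def2-SVP, 7.1 eV, is smaller than the gap from the HOMO of partner B to the LUMO of partner A at B3LYP-D3(BJ)/def2-SVP, 9.0 eV.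

Now the geometry of the saddle point, bond by bond. The optimised structure has C2-B7 at 1.75 Å at the transition state. The forecast of 1.72 Å for C2-B7 was 0.03 Å too short, which counts as a hit. The path carries this bond on to C2-B7 at 1.56 Å at the product end of the path. On the bond that breaks, the path starts from B7-H7 at 1.22 Å at the reactant end of the path and reaches B7-H7 at 1.25 Å at the transition state. The forecast of 1.33 Å for B7-H7 was 0.08 Å too long, which counts as a hit. The remaining bond shows C6-H7 at 1.84 Å and then C6-H7 at 1.10 Å at the product end of the path.

Bond orders give a second view of the same structure. Here bond orders are Wiberg bond orders in the IAO basis and charges are IAO charges, at B3LYP-D3(BJ)/def2-SVP. The saddle point carries a bond order of 0.57 for C2-B7 at the transition state, a bond order of 0.13 for C6-H7 and a bond order of 0.75 for B7-H7. The alkyne bond stands with a bond order of 2.28 for C2-C6. Along the path the bonds change in one stage, and along the path C2-B7 changes before C6-H7.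

The last question is how far each of the three bonds has come between the two ends of the path. C2-B7 stands at 52% of its change in bond order at the transition state, C6-H7 stands at 14% of its change in bond order, and B7-H7 stands at 22% of its change in bond order. On average the three forming and breaking bonds stand at 29% of their change in bond order. The blind forecast that the transition state would be early holds: the saddle point is early.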